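`O=[C:1]1[O:8][CH:2](O)[CH2:5]1`

The bonds that change in this step lie in a ring of four reacting atoms at the saddle point: C1, O8, C2 and C5. In the reactant `O=[C:1]1[O:8][CH:2](O)[CH2:5]1` these atoms are joined to one another in sequence; C1 bears the carbonyl oxygen outside this set, C2 bears a hydroxyl group, and C5 is a methylene carbon. The products are `O[CH:2]=[CH2:5]` and `O=[C:1]=[O:8]`, so the drawn structures fix what has to happen. C5-C1 breaks and C2-O8 breaks. Of the two bonds that remain, C2-C5 rises to a double bond, and C1-O8 rises to a double bond. One molecule thus becomes two.

The case is of interest here for a narrower matter than the mechanism. The saddle point and the minima on both sides of it were optimised at B3LYP-D3(BJ)/def2-SVP; every other level enters as a single point on those geometries. What is open can be put as questions. How high is the barrier at the level of the geometries? What does each of the other three levels give for it? By how much does each of them move the number? A convention is needed before any energy is quoted: unless something else is named, an energy here is an electronic energy at B3LYP-D3(BJ)/def2-SVP in the gas phase, and a barrier is counted from the minimum at the reactant end of the path.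

At the level of the optimisation, the calculation gives a 28.3 kcal/mol barrier in electronic energy above the minimum at the reactant end of the path at B3LYP-D3(BJ)/def2-SVP in the gas phase. For the second level it gives a 28.8 kcal/mol barrier in electronic energy above the minimum at the reactant end of the path at B3LYP/def2-SVP//B3LYP-D3(BJ)/def2-SVP in the gas phase. The third level yields a 33.9 kcal/mol barrier in electronic energy above the minimum at the reactant end of the path at M06-2X/def2-TZVP//B3LYP-D3(BJ)/def2-SVP in the gas phase. For the fourth, the calculation returns a 33.1 kcal/mol barrier in electronic energy above the minimum at the reactant end of the path at ωB97M-V/def2-TZVP//B3LYP-D3(BJ)/def2-SVP in the gas phase.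

The reaction energies can be taken in the same order of levels. The calculation gives a reaction energy of -11.1 kcal/mol in electronic energy between the minima at the two ends of the path at B3LYP-D3(BJ)/def2-SVP in the gas phase. Next comes a reaction energy of -11.9 kcal/mol in electronic energy between the minima at the two ends of the path at B3LYP/def2-SVP//B3LYP-D3(BJ)/def2-SVP in the gas phase. The calculation then gives a reaction energy of -9.7 kcal/mol in electronic energy between the minima at the two ends of the path at M06-2X/def2-TZVP//B3LYP-D3(BJ)/def2-SVP in the gas phase, and finally a reaction energy of -8.7 kcal/mol in electronic energy between the minima at the two ends of the path at ωB97M-V/def2-TZVP//B3LYP-D3(BJ)/def2-SVP in the gas phase.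

There remain the shifts of the barrier against the level of the geometries. What is shown concerns these four levels and this one saddle point, and no ranking of the levels is drawn from it. According to the calculation, set against B3LYP-D3(BJ)/def2-SVP, B3LYP/def2-SVP//B3LYP-D3(BJ)/def2-SVP moves the barrier, counted from the minimum at the reactant end of the path, by 0.5 kcal/mol, which counts as about the same, both in electronic energy in the gas phase. For the next level, set against B3LYP-D3(BJ)/def2-SVP, M06-2X/def2-TZVP//B3LYP-D3(BJ)/def2-SVP raises the barrier, counted from the minimum at the reactant end of the path, by 5.6 kcal/mol, both in electronic energy in the gas phase. As for the remaining level, set against B3LYP-D3(BJ)/def2-SVP, ωB97M-V/def2-TZVP//B3LYP-D3(BJ)/def2-SVP raises the barrier, counted from the minimum at the reactant end of the path, by 4.8 kcal/mol, both in electronic energy in the gas phase.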